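`CC(C)[CH:1](C(C)C)[S:2][S@:9](C)=[O:3]`

Two isopropyl groups and H1 sit on C1 of the thiosulfinate, and S2 links C1 to S9, which bears a methyl group and O3 and is drawn with a defined configuration. The reaction is `CC(C)[CH:1](C(C)C)[S:2][S@:9](C)=[O:3]>>CC(C)[C:1](C(C)C)=[S:2].C[S:9][OH:3]`. As drawn, from left to right, this step is a syn elimination of a thiosulfinate over five centres, giving a thiocarbonyl compound and a sulfenic acid. The thiocarbonyl compound is `CC(C)[C:1](=[S:2])C(C)C`, and the sulfenic acid is `C[S:9][OH:3]`. H1 passes from C1 to O3: the H1-C1 bond breaks and the H1-O3 bond forms. The S2-S9 bond breaks as well, and the step gives two molecules. C1-S2 rises to a double bond, and S9-O3 drops to a single bond. At the saddle point the reacting atoms C1, S2, S9, O3 and H1 form a ring of five atoms. In the thiocarbonyl compound, C1 bears S2 and the two isopropyl groups; in the sulfenic acid, S9 bears the methyl group and O3, and O3 bears the former H1. Each barrier stands above the reactant at its lowest located minimum; the barriers told here are electronic energies, all at B3LYP-D3(BJ)/def2-SVP; every structure stays as optimised in the gas phase; a solvent model changes the energy alone. From a conductor-like polarizable continuum model of acetonitrile to the SMD (solvation model based on density) continuum model of acetonitrile this step's barrier goes from 17.9 kcal/mol to 17.4 kcal/mol; the shift with the change of model is -0.5 kcal/mol. Taking the 89 counted steps of the class together, the median of the shifts is -0.5 kcal/mol, and -0.7 kcal/mol to -0.3 kcal/mol is the span of eight in ten; this step is one of the counted; it lies within that span. Where a further step of this class comes in, take 0.5 kcal/mol off its barrier in the conductor-like model of acetonitrile to estimate the one in the SMD model of acetonitrile, in most cases within 0.2 kcal/mol, the farthest that the span runs from its median; no error of a continuum model is in that margin, only the spread of the shift. Put to this step, the rule gives 17.9 kcal/mol less 0.5 kcal/mol, or 17.4 kcal/mol: to the tenth the barrier computed in the SMD model of acetonitrile; the barrier in the conductor-like model of acetonitrile, left as it is, lies 0.5 kcal/mol from the value computed in the SMD model of acetonitrile.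

How often such an estimate holds was counted on some computed cases of the class; for further cases it may hold less often.

Oxidised sulfur needs a larger basis than def2-SVP. On the same geometries the more reliable ωB97M-V/def2-TZVP puts this step's gas-phase barrier 11.7 kcal/mol higher than B3LYP-D3(BJ)/def2-SVP does.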